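The bonds to be made and broken are read off the drawn reaction, `CO[C:4]1=[CH:2][C@@H:9](c2ccncc2)[C:6]1=O>>CO[C:4](/[CH:2]=[CH:9]\c1ccncc1)=[C:6]=O`. The step drawn here, read from left to right, is an electrocyclic ring opening of a cyclobutenone to a vinylketene. The bond that has to break is C6-C9, between the carbonyl carbon and the ring carbon that bears the aromatic group. The bond that has to be made joins a new pair of atoms nowhere: every atom pair bonded in the product is already bonded in the reactant. The reactant has a four-membered all-carbon ring holding a ketone and one double bond. C4 carries a methoxy group and is double-bonded to C2, which carries one hydrogen. C9 carries one hydrogen and a pyridyl group, joined through the pyridine carbon opposite the nitrogen. C6 is bonded to C4 and carries the carbonyl oxygen. C6-C9 breaks and the ring opens. C4-C2 drops to a single bond, C2-C9 rises to a double bond, and C6-C4 rises to a double bond. The product is an open chain with the ketene unit at one end and the pyridyl group at the other. The C2-C9 double bond is drawn cis, with C4 and the pyridyl group on the same side. C9, a stereocentre in the reactant, is an alkene carbon in the product. Electronic energies in the gas phase are used throughout; a reaction energy is the difference between the minima at the two ends of the path; the geometries come from B3LYP-D3(BJ)/def2-SVP and stay the same at both levels. This step's reaction energy is 10.6 kcal/mol at B3LYP-D3(BJ)/def2-SVP and 8.4 kcal/mol at B3LYP-D3(BJ)/def2-TZVP; that is a shift of -2.2 kcal/mol. Among the 127 steps counted for this class, shifts run from -2.2 kcal/mol to -1.0 kcal/mol in eight cases of ten, with a median of -1.7 kcal/mol; this step is among those counted and lies at the lower end of that span. For a further step of this class, the reaction energy at B3LYP-D3(BJ)/def2-TZVP is estimated as the one at B3LYP-D3(BJ)/def2-SVP less 1.7 kcal/mol, usually to within 0.7 kcal/mol (how far that span reaches from its median); that margin is on the change of level alone. This step by the rule: 10.6 kcal/mol less 1.7 kcal/mol comes to 8.9 kcal/mol; the value computed at B3LYP-D3(BJ)/def2-TZVP is 8.4 kcal/mol; the difference, 0.5 kcal/mol, is inside the margin.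

How often such an estimate holds was counted on some computed cases of the class; for further cases it may hold less often.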